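`[Rh+2:2]<-1<-2<-3<-4(<-[n:5]5c(-c6cccc(O)[cH:1]6)ccc(c5)-c5c(C)c(c6ccccc6[nH]5)=O)(<-[cH]5[cH]4[cH]3[cH-]2[cH]15)[O:3]C(=[O:4])C(C)(C)C`

A: Our organic partner is a pyridine held on Rh2 through N5. The carbon beside N5 carries a hydroxyphenyl ring, and a carbon further round the pyridine carries a methyl quinolinone. Here is the step: `[Rh+2:2]<-1<-2<-3<-4(<-[n:5]5c(-c6cccc(O)[cH:1]6)ccc(c5)-c5c(C)c(c6ccccc6[nH]5)=O)(<-[cH]5[cH]4[cH]3[cH-]2[cH]15)[O:3]C(=[O:4])C(C)(C)C>>[Rh+2:2]<-1<-2<-3<-4<-5([c:1]6c(cccc6O)-c6ccc(-c7[nH]c8c(cccc8)c(c7C)=O)c[n:5]65)(<-[O:3]=C(C(C)(C)C)[OH:4])<-[cH]5[cH]4[cH-]1[cH]2[cH]35`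

B: What else sits on the metal?

A: At the start Rh2 carries cyclopentadienyl and pivalate. O3 and O4 belong to one carboxylate carbon, which also carries a tert-butyl group.

B: And which atoms move?

A: As drawn, Rh2-C1 and H1-O4 form, and C1-H1 breaks. As drawn, the step is a metalation of an aromatic carbon by rhodium, with the proton passed to a bound carboxylate. C1 lies on the hydroxyphenyl ring, between the carbon bearing the hydroxyl group and the carbon joined to the pyridine.

B: Does the drawing hide anything about C1?

A: The drawing omits it, but at the start C1 is in contact with Rh2. At the finish, a new ring runs through Rh2, C1, two carbons and N5.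

B: Where do the figures come from?

A: The neural network potential OrbMol v2 yielded the coordinates and energies.

B: What does the drawing leave open about the start and the charge?

A: The start is the form with one arm of the carboxylate free, and the cost of reaching it from the chelate is not counted. The whole is a singly charged cation, computed without a counterion.

B: How far has the proton travelled at the top?

A: At the outset C1-H1 is 1.09 Å, at the top 1.25 Å. At the top H1-O4 is 1.44 Å, at the finish 0.98 Å. The angle C1-H1-O4 measures 168° at the top.

B: And the metal?

A: At the top Rh2-C1 stands at 2.19 Å; it is 2.42 Å at the outset and 2.03 Å at the finish. Rh2-O3 comes to 2.06 Å at the top, against 2.02 Å at the outset and 2.14 Å at the finish. The angle O3-Rh2-C1 is 100° at the top.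

B: How does the pyridine arm hold C1?

A: At the top the angle N5-Rh2-C1 is 78°, at the finish 79°.

B: How were the energies settled?

A: OrbMol v2 approximates ωB97M-V/def2-TZVPD; a small network taught at this level on like steps corrected its electronic energies. Electronic energies contain no zero-point energy, and a hydrogen moves in this step.

B: What do the figures stand for, and what is the climb?

A: Counting starts at the starting minimum, in gas-phase electronic energy. The path crosses a saddle point 3.1 kcal/mol above the start. The barrier belongs to one initial conformer.

B: And the end of the step?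

A: The second minimum sits 16.2 kcal/mol below the first. That leaves 19.3 kcal/mol for the reverse step.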